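Student: I have a barrier for this cycloaddition from one calculation; how much does that number depend on the level it is quoted at?

Tutor: Let us begin with the two molecules as they are drawn. The diene `Br[C:9]([CH:5]=[CH2:1])=[CH2:4]` carries a bromine atom on C9, one of its two inner carbons; the other inner carbon, C5, bears only hydrogen, and the chain ends in the two methylene groups C1 and C4. The alkene partner `N#CCOC(=O)[CH:3]=[CH2:7]` has its ester carbonyl attached to C3, and the ester oxygen leads on through a methylene group to a cyano group. C7 is the free methylene end of that alkene.

In the product `N#CCOC(=O)[C@H:3]1[CH2:1][CH:5]=[C:9](Br)[CH2:4][CH2:7]1` a six-membered carbon ring has closed. Two bonds form: C1-C3 is a new bond, and C4-C7 is a new bond too. C1-C5 drops to a single bond, C9-C4 drops to a single bond and C3-C7 drops to a single bond, while C5-C9 rises to a double bond. The bromine thus ends up on the ring's double bond, and the ester group stands on the stereocentre C3. At the saddle point the reacting atoms form a ring of six atoms; the diene is s-cis there and the approach is endo.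

The saddle point and the minima on both sides were optimised at B3LYP-D3(BJ)/def2-SVP in the gas phase. Every other level is a single point on those same structures. As for the conventions, energies are given in electronic energy at B3LYP-D3(BJ)/def2-SVP in the gas phase, unless something else is named, and a barrier is counted from the separated molecules.

Now the questions. What happens to the barrier when the level is exchanged while the structures stay as they are? Which way does each change go, and by how much?

Take the levels one after another, beginning with the closest relative by name. For that one, in electronic energy in the gas phase, the change from B3LYP-D3(BJ)/def2-SVP to B3LYP/def2-SVP//B3LYP-D3(BJ)/def2-SVP raises the barrier, counted from the separated molecules, by 11.0 kcal/mol. Next the basis set is exchanged: in electronic energy in the gas phase, the change from B3LYP-D3(BJ)/def2-SVP to B3LYP-D3(BJ)/6-31G(d)//B3LYP-D3(BJ)/def2-SVP moves the barrier, counted from the separated molecules, by 0.7 kcal/mol, which counts as about the same. Then come the two levels with the triple-zeta basis. For one of them, in electronic energy in the gas phase, the change from B3LYP-D3(BJ)/def2-SVP to M06-2X/def2-TZVP//B3LYP-D3(BJ)/def2-SVP raises the barrier, counted from the separated molecules, by 6.4 kcal/mol. For the other, in electronic energy in the gas phase, the change from B3LYP-D3(BJ)/def2-SVP to ωB97M-V/def2-TZVP//B3LYP-D3(BJ)/def2-SVP raises the barrier, counted from the separated molecules, by 7.4 kcal/mol.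

How high, then, is the barrier itself in each case? In the same order of levels, with the saddle point and the minima on both sides kept as optimised at B3LYP-D3(BJ)/def2-SVP, the barrier in electronic energy above the separated molecules in the gas phase comes to 6.8 kcal/mol at B3LYP-D3(BJ)/def2-SVP, 17.8 kcal/mol at B3LYP/def2-SVP, 6.1 kcal/mol at B3LYP-D3(BJ)/6-31G(d), 13.2 kcal/mol at M06-2X/def2-TZVP and 14.2 kcal/mol at ωB97M-V/def2-TZVP.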